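In `[CH:4]#[N+:3][CH2-:8].C/[CH:2]=[CH:9]/C(F)(F)F>>C[C@H:2]1[CH:4]=[N:3][CH2:8][C@@H:9]1C(F)(F)F`, C2 of the alkene bears a methyl group and one hydrogen, and C9 bears a trifluoromethyl group and one hydrogen; as drawn, these two groups stand on opposite sides of the double bond. As drawn, from left to right, this step is a 1,3-dipolar cycloaddition of a nitrile ylide to an alkene. The ylide `[CH:4]#[N+:3][CH2-:8]` is a chain of three heavy atoms: C4, N3 and C8. Its end atom C4 carries one hydrogen and is joined to N3 by a triple bond. N3 carries the formal positive charge and has no substituent beyond these two carbons. C8, the other end of the chain, carries two hydrogens and the formal negative charge. The alkene `C/[CH:2]=[CH:9]/C(F)(F)F` brings two doubly bonded carbons to these two ends, and its two carbons differ in what they bear. The reaction as drawn joins C4 to C2, the carbon with the methyl group, and C8 to C9, the carbon with the trifluoromethyl group. Two bonds form: C4-C2 and C8-C9. In the same step, C2-C9 drops to a single bond. The product `C[C@H:2]1[CH:4]=[N:3][CH2:8][C@@H:9]1C(F)(F)F` contains a new five-membered ring made of C2, C4, N3, C8 and C9. In this ring, C4 keeps one hydrogen and is doubly bonded to N3, C8 is a methylene carbon, and C2 and C9 are stereocentres that each keep their group and one hydrogen. The formal charges of the ylide are gone from the drawn product. Counted from the complex of the two partners: electronic energies, gas phase, geometries from B3LYP-D3(BJ)/def2-SVP throughout. From the separated molecules this step's barrier at B3LYP-D3(BJ)/def2-SVP reads 1.8 kcal/mol; they first bind to a complex 6.1 kcal/mol below them, and from that complex the barriers here are counted. One caution: in a basis of this size each partner borrows the other's basis functions once the two are close, which lowers the complex and the transition state by a few kcal/mol against the separated molecules (basis-set superposition). 7.9 kcal/mol at B3LYP-D3(BJ)/def2-SVP, 8.5 kcal/mol at B3LYP-D3(BJ)/def2-TZVP: this step's barrier moves by +0.6 kcal/mol between the two. The 193 steps of its class computed alike show +0.3 kcal/mol in the median for that change, eight of ten between -0.3 kcal/mol and +0.7 kcal/mol: this step lies inside that span. A small median move, +0.3 kcal/mol: what counts on a next step of this class computed alike is the allowance, 0.6 kcal/mol around the barrier at B3LYP-D3(BJ)/def2-SVP with the median added: it held in eight of ten or more of these steps. For this step too the sum came within the allowance: 8.2 kcal/mol, 0.3 kcal/mol from its barrier at B3LYP-D3(BJ)/def2-TZVP; without the median added the miss is 0.6 kcal/mol; this step is one of the 193 steps counted.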